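The groups on the reacting atoms can be read straight off the drawing: `O=C/[CH:6]=[CH:8]/[CH:9]=[CH:4]/CCCC[CH:2]=[CH2:7]>>O=C[C@@H:6]1[CH2:7][C@H:2]2CCCC[C@@H:4]2[CH:9]=[CH:8]1`. C6 carries the aldehyde group and is double-bonded to C8. C9 is double-bonded to C4, and C8 and C9 are joined by a single bond, so C6, C8, C9 and C4 make up one conjugated chain. C4 also carries a tether of four methylene groups, and that tether ends at C2. C2 is double-bonded to C7, a methylene end.

As drawn, from left to right, this step is an intramolecular Diels-Alder reaction.

Two bonds form, C4-C2 and C6-C7. C9-C8 rises to a double bond, while C4-C9, C8-C6 and C2-C7 each drop to a single bond. The product has two six-membered rings that share one bond, and the aldehyde group stays in place. The saddle point treated here has a trans ring fusion, and the non-reacting carbonyl group on C6 is s-trans.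

The forecaster reasoned that the aldehyde group would narrow the energy gap between the diene and the unactivated alkene. It reasoned that the four-carbon tether could span the diene in the trans-fused transition state. The barrier should then be that of a mildly activated reaction. For the energy of the whole step, the forecaster reasoned that two pi bonds were traded for two sigma bonds, and that the lost conjugation between diene and aldehyde should take a part of that gain back. The forecaster assumed that the new fused rings would add no great cost.

Now for the climb itself: here the level is ωB97M-V/def2-TZVP//B3LYP-D3(BJ)/def2-SVP in the gas phase, energies are told in electronic energy and a barrier is measured from the reactant at its lowest located minimum, save where something else is named. The calculation gives a barrier that comes to 28.6 kcal/mol above the reactant at its lowest located minimum, in electronic energy at ωB97M-V/def2-TZVP//B3LYP-D3(BJ)/def2-SVP in the gas phase. On that climb, the blind forecast of 24.0 kcal/mol for the barrier in electronic energy above the reactant at its lowest located minimum at ωB97M-V/def2-TZVP//B3LYP-D3(BJ)/def2-SVP in the gas phase came out 4.6 kcal/mol too low.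

The same structures can also be taken through other functionals and basis sets. On the geometries optimised at B3LYP-D3(BJ)/def2-SVP, the saddle point's and those of the minima on both sides, the barrier in electronic energy above the reactant at its lowest located minimum in the gas phase comes to 23.6 kcal/mol at B3LYP-D3(BJ)/def2-SVP, 31.3 kcal/mol at B3LYP/6-31G(d), 29.3 kcal/mol at ωB97X-D/6-311+G(d,p), 26.9 kcal/mol at ωB97X-D/def2-SVP and 28.6 kcal/mol at ωB97M-V/def2-TZVP. Starting from the level used for the optimisation, from B3LYP-D3(BJ)/def2-SVP to B3LYP/6-31G(d)//B3LYP-D3(BJ)/def2-SVP the barrier, counted from the reactant at its lowest located minimum, rises by 7.7 kcal/mol; both barriers are in electronic energy in the gas phase. In the same way, from B3LYP-D3(BJ)/def2-SVP to ωB97X-D/6-311+G(d,p)//B3LYP-D3(BJ)/def2-SVP the barrier, counted from the reactant at its lowest located minimum, rises by 5.7 kcal/mol; both barriers are in electronic energy in the gas phase. Likewise, from B3LYP-D3(BJ)/def2-SVP to ωB97X-D/def2-SVP//B3LYP-D3(BJ)/def2-SVP the barrier, counted from the reactant at its lowest located minimum, rises by 3.3 kcal/mol; both barriers are in electronic energy in the gas phase.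

The last change is a solvent model around the molecule. The barrier, counted from the reactant at its lowest located minimum, moves by 0.5 kcal/mol on the way from the gas phase into a conductor-like polarizable continuum model of toluene, at B3LYP-D3(BJ)/def2-SVP, in electronic energy: the two values count as about the same. The barrier, counted from the reactant at its lowest located minimum, moves by 0.7 kcal/mol on the way from the gas phase into the SMD (solvation model based on density) continuum model of toluene, at B3LYP-D3(BJ)/def2-SVP, in electronic energy: the two values count as about the same. The barrier, counted from the reactant at its lowest located minimum, moves by 1.0 kcal/mol on the way from the gas phase into the SMD (solvation model based on density) continuum model of acetonitrile, at B3LYP-D3(BJ)/def2-SVP, in electronic energy: the two values count as about the same.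

That leaves the place where the step ends. The path closes with a reaction energy that comes to -32.9 kcal/mol between the minima at the two ends of the path, in electronic energy at ωB97M-V/def2-TZVP//B3LYP-D3(BJ)/def2-SVP in the gas phase. The step also has a reaction energy that comes to -39.8 kcal/mol between the reactant and the product, each at its lowest located minimum, in electronic energy at ωB97M-V/def2-TZVP//B3LYP-D3(BJ)/def2-SVP in the gas phase. Next stands a reaction energy that comes to -27.5 kcal/mol between the minima at the two ends of the path, in electronic energy at B3LYP-D3(BJ)/def2-SVP in the gas phase. The blind forecast of -40.0 kcal/mol for the reaction energy in electronic energy between the reactant and the product, each at its lowest located minimum at ωB97M-V/def2-TZVP//B3LYP-D3(BJ)/def2-SVP in the gas phase came out 0.2 kcal/mol too low, which counts as a hit.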